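In the reaction `CN(C)C(=O)[C:1]1=[CH:6][CH2:5][CH2:3][CH:13]=[CH:8]1.[CH:11]#[CH:12]>>CN(C)C(=O)[c:1]1[cH:6][cH:5][cH:3][cH:13][cH:8]1.[CH2:11]=[CH2:12]`, the dimethylamide group sits on C1, and C1 is separated from the reacting carbon C5 by C6. C5 and C3 are neighbouring ring carbons that each bear two hydrogens and no substituent. C6 stands next to C5, and C13 stands next to C3. The alkyne carbons C11 and C12 carry hydrogen alone. As drawn, from left to right, this step is a transfer of two hydrogens from a cyclohexadiene to an alkyne, drawn as one step. As drawn, C5-H5 and C3-H3 break, while H5-C11 and H3-C12 form.

How high is the barrier of this saddle point, in which kind of energy, and from which starting point is it counted? Energies are given in electronic energy at ωB97M-V/def2-TZVP//B3LYP-D3(BJ)/def2-SVP in the gas phase and a barrier is counted from the separated molecules, unless something else is named. The bare electronic energy comes first: the calculation places the saddle point at a barrier of 33.2 kcal/mol above the separated molecules, in electronic energy at ωB97M-V/def2-TZVP//B3LYP-D3(BJ)/def2-SVP in the gas phase. Zero-point energy is the next term, and with it the saddle point stands at a barrier of 30.7 kcal/mol above the separated molecules, in electronic energy with zero-point energy at ωB97M-V/def2-TZVP//B3LYP-D3(BJ)/def2-SVP in the gas phase. The enthalpy count comes to a barrier of 29.7 kcal/mol above the separated molecules, in enthalpy at ωB97M-V/def2-TZVP//B3LYP-D3(BJ)/def2-SVP in the gas phase.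

The free energy of activation is the difference in free energy between the saddle point and the starting point from which it is counted. The harmonic treatment gives a barrier of 40.5 kcal/mol above the separated molecules, in free energy (harmonic, 1 atm) at ωB97M-V/def2-TZVP//B3LYP-D3(BJ)/def2-SVP in the gas phase. The treatment of low modes brings a barrier of 40.9 kcal/mol above the separated molecules, in free energy (low modes after Grimme, 1 atm) at ωB97M-V/def2-TZVP//B3LYP-D3(BJ)/def2-SVP in the gas phase. With the standard state changed, that treatment gives a barrier of 39.0 kcal/mol above the separated molecules, in free energy (low modes after Grimme, 1 M) at ωB97M-V/def2-TZVP//B3LYP-D3(BJ)/def2-SVP in the gas phase.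

What happens when the two partners are counted from the complex they form? From that zero, the calculation reports a barrier of 36.1 kcal/mol above the complex of the two partners, in electronic energy at ωB97M-V/def2-TZVP//B3LYP-D3(BJ)/def2-SVP in the gas phase. The free-energy count from the same zero is a barrier of 34.6 kcal/mol above the complex of the two partners, in free energy (low modes after Grimme, 1 atm) at ωB97M-V/def2-TZVP//B3LYP-D3(BJ)/def2-SVP in the gas phase.

The distance between the two zeros can also be read at the level of the geometries. There, counted from the complex of the two partners the barrier in electronic energy at B3LYP-D3(BJ)/def2-SVP in the gas phase is 4.3 kcal/mol higher than counted from the separated molecules. The depth of the complex is no sharp number here: in a double-zeta basis close partners borrow each other's basis functions, and that lowers both the complex and the transition state by a few kcal/mol against the separated molecules.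

The path leads to `CN(C)C(=O)c1ccccc1` and `C=C`. The geometry level has a reaction energy that comes to -55.9 kcal/mol between the minima at the two ends of the path, in electronic energy at B3LYP-D3(BJ)/def2-SVP in the gas phase. The step shows a reaction energy that comes to -50.9 kcal/mol between the minima at the two ends of the path, in electronic energy at ωB97M-V/def2-TZVP//B3LYP-D3(BJ)/def2-SVP in the gas phase.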